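I start with the structures as drawn. In `CO[C:2](C)=[C:7]=O`, C2 carries a methoxy group and a methyl group and is double-bonded to C7, which is double-bonded to its own oxygen. In `[O:5]=[CH:9]C(F)(F)F`, C9 carries the trifluoromethyl group and a hydrogen and is double-bonded to O5. The product is `CO[C@@:2]1(C)[C:7](=O)[O:5][C@@H:9]1C(F)(F)F`. Two bonds form: C2-C9 and C7-O5. C2-C7 drops to a single bond. C9-O5 drops to a single bond. I count the ring of the product as drawn: C2, C7, O5 and C9, four atoms, with the oxygen on C7 still double-bonded outside the ring.

The saddle point and the minima on both sides were optimised at B3LYP-D3(BJ)/def2-SVP in the gas phase. Every other level I take up is a single point on those structures. Two questions are open. How high is the barrier at each level? How far does each number sit from the one at the geometry's own level?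

Unless something else is named, an energy here is an electronic energy at B3LYP-D3(BJ)/def2-SVP in the gas phase, and a barrier is counted from the separated molecules.

I begin at the geometry's own level. The step has a barrier of 7.7 kcal/mol in electronic energy above the separated molecules at B3LYP-D3(BJ)/def2-SVP in the gas phase. Beside that barrier stands a -48.2 kcal/mol reaction energy in electronic energy between the separate, relaxed molecules of the two sides at B3LYP-D3(BJ)/def2-SVP in the gas phase.

Next I keep the basis set and turn to B3LYP/def2-SVP. The step now has a barrier of 14.7 kcal/mol in electronic energy above the separated molecules at B3LYP/def2-SVP//B3LYP-D3(BJ)/def2-SVP in the gas phase. Its overall energy change is a -42.1 kcal/mol reaction energy in electronic energy between the separate, relaxed molecules of the two sides at B3LYP/def2-SVP//B3LYP-D3(BJ)/def2-SVP in the gas phase. I note the shift: in electronic energy in the gas phase, the change from B3LYP-D3(BJ)/def2-SVP to B3LYP/def2-SVP//B3LYP-D3(BJ)/def2-SVP raises the barrier, counted from the separated molecules, by 7.0 kcal/mol.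

Then I turn to PBE0-D3(BJ)/def2-TZVP, which differs in functional and in basis set. Now the step has a barrier of 10.3 kcal/mol in electronic energy above the separated molecules at PBE0-D3(BJ)/def2-TZVP//B3LYP-D3(BJ)/def2-SVP in the gas phase. Its overall energy change is a -50.0 kcal/mol reaction energy in electronic energy between the separate, relaxed molecules of the two sides at PBE0-D3(BJ)/def2-TZVP//B3LYP-D3(BJ)/def2-SVP in the gas phase. I note this shift as well: in electronic energy in the gas phase, the change from B3LYP-D3(BJ)/def2-SVP to PBE0-D3(BJ)/def2-TZVP//B3LYP-D3(BJ)/def2-SVP raises the barrier, counted from the separated molecules, by 2.6 kcal/mol.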